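A: The atoms, the bonds and both stereocentres of the cyclobutane ring stay the same on both sides of this step, and one drawing serves for each end: `C1CN(CC1)Cc1ccc(cc1Cl)[C@H]1C[C@@H](C1)[CH2:6][N:4]([CH3:3])[C:1]([CH3:2])=[O:5]`.

B: Then the whole story lies at C1-N4. The motion is a turn about the bond from carbon to nitrogen in a tertiary amide.

A: Let us read the groups on it. C1 carries the carbonyl oxygen O5 and the methyl carbon C2. N4 carries the methyl carbon C3 and the methylene carbon C6, and it has no hydrogen.

B: C6 leads into the cyclobutane ring. Across that ring sits a benzene ring, which bears a chlorine beside a methylene, and that methylene holds the nitrogen of a pyrrolidine ring. All of this is a passenger, several bonds away from the moving part.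

A: Agreed. The neural network potential OrbMol v2 yielded the coordinates and energies.

B: The drawing gives the bonds but leaves the turn open. Which group shares the side of O5 at each end?

A: The side of O5 is held by C6 at the start and by C3 at the end. At the start the torsion angle O5-C1-N4-C6 is about 5°, at the transition state -62°, at the end about -170°. At the start the torsion O5-C1-N4-C3 is about 175°, at the saddle point 67°, at the end about -5°.

B: How do the groups on N4 sit against the carbonyl halfway through the turn?

A: At the transition state C6 and C3 straddle the carbonyl plane and lean toward O5.

B: Does the turning bond itself change in length?

A: At the start C1-N4 is 1.36 Å, at the saddle point 1.44 Å, at the end 1.36 Å.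

B: And the other bonds at C1?

A: At the start C1-O5 is 1.22 Å, at the saddle point 1.20 Å, at the end 1.22 Å. At the saddle point C1-C2 reads 1.50 Å; it is 1.51 Å at the start and 1.51 Å at the end.

B: What shape does N4 take along the way?

A: The total of the bond angles around N4 reads about 335° at the transition state, against 359° at the start and 359° at the end.

B: That leaves the energies. OrbMol v2 mimics ωB97M-V in def2-TZVPD.

A: We can read them on that footing. The measure is gas-phase electronic energy, from the first minimum.

B: The path from the start crosses a barrier of 16.8 kcal/mol. The path was followed from one initial conformer.

A: How does the end compare with the start?

B: The end lies at 0.3 kcal/mol against the start, which counts as level.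

A: Did anyone look for another way over?

B: Just one of the two ways over the top was computed.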